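A: Two bonds are at stake in `CO[C@@H:9]([CH:4]=[CH2:5])[CH2:8][C:3](F)=[CH2:6]>>CO/[CH:9]=[CH:4]\[CH2:5][CH2:6][C:3](F)=[CH2:8]`: C5-C6 forms and C9-C8 breaks.

B: What else has to change in the drawing?

A: C4-C9 rises to a double bond, and so does C8-C3. C5-C4 drops to a single bond, and so does C3-C6. C9 carries the methoxy group and C3 carries the fluorine.

B: What class of step is that?

A: As drawn, from left to right, this step is a Cope rearrangement.

B: What shape does the saddle point take?

A: The reacting atoms form a ring of six atoms at the transition state, and that ring is a boat.

B: How high does the saddle point lie, then? Is "the barrier" one number or several? Which terms move it, which levels, which media?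

A: Here the level is ωB97M-V/def2-TZVP//B3LYP-D3(BJ)/def2-SVP in the gas phase, energies are told in electronic energy and a barrier is measured from the reactant at its lowest located minimum, save where something else is named. The calculation gives a 44.8 kcal/mol barrier at ωB97M-V/def2-TZVP//B3LYP-D3(BJ)/def2-SVP in the gas phase, in electronic energy, above the reactant at its lowest located minimum.

B: That is the bare electronic energy. What comes with the zero-point term?

A: With that term the step has a 43.5 kcal/mol barrier at ωB97M-V/def2-TZVP//B3LYP-D3(BJ)/def2-SVP in the gas phase, in electronic energy with zero-point energy, above the reactant at its lowest located minimum.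

B: And enthalpy?

A: Enthalpy brings a 43.0 kcal/mol barrier at ωB97M-V/def2-TZVP//B3LYP-D3(BJ)/def2-SVP in the gas phase, in enthalpy, above the reactant at its lowest located minimum.

B: What exactly is the free energy of activation?

A: It is the gap between the transition state and the reactant that enters the rate constant of a step at a given temperature.

B: Its value here?

A: The harmonic treatment gives a 45.0 kcal/mol barrier at ωB97M-V/def2-TZVP//B3LYP-D3(BJ)/def2-SVP in the gas phase, in free energy (harmonic, 1 atm), above the reactant at its lowest located minimum. The other standard state gives a 45.0 kcal/mol barrier at ωB97M-V/def2-TZVP//B3LYP-D3(BJ)/def2-SVP in the gas phase, in free energy (harmonic, 1 M), above the reactant at its lowest located minimum.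

B: And the low modes?

A: The low-mode treatment yields a 44.3 kcal/mol barrier at ωB97M-V/def2-TZVP//B3LYP-D3(BJ)/def2-SVP in the gas phase, in free energy (low modes after Grimme, 1 atm), above the reactant at its lowest located minimum. Its counterpart at the other standard state is a 44.3 kcal/mol barrier at ωB97M-V/def2-TZVP//B3LYP-D3(BJ)/def2-SVP in the gas phase, in free energy (low modes after Grimme, 1 M), above the reactant at its lowest located minimum.

B: Now keep the same structures and change the level. What does each one give?

A: One set of structures, the saddle point and the minima on both sides as optimised at B3LYP-D3(BJ)/def2-SVP, gives a barrier in electronic energy above the reactant at its lowest located minimum in the gas phase of 37.3 kcal/mol at B3LYP-D3(BJ)/def2-SVP, 38.0 kcal/mol at B3LYP-D3(BJ)/6-31G(d), 36.5 kcal/mol at B3LYP-D3(BJ)/def2-TZVP, 43.8 kcal/mol at M06-2X/6-31G(d) and 44.8 kcal/mol at ωB97M-V/def2-TZVP.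

B: And each one set against the level of the geometry?

A: With B3LYP-D3(BJ)/def2-SVP as the reference, B3LYP-D3(BJ)/6-31G(d)//B3LYP-D3(BJ)/def2-SVP moves the barrier, counted from the reactant at its lowest located minimum, by no more than 0.7 kcal/mol, in electronic energy in the gas phase: the two values count as about the same. Next, with B3LYP-D3(BJ)/def2-SVP as the reference, B3LYP-D3(BJ)/def2-TZVP//B3LYP-D3(BJ)/def2-SVP moves the barrier, counted from the reactant at its lowest located minimum, by no more than 0.8 kcal/mol, in electronic energy in the gas phase: the two values count as about the same. Then, with B3LYP-D3(BJ)/def2-SVP as the reference, M06-2X/6-31G(d)//B3LYP-D3(BJ)/def2-SVP gives a barrier, counted from the reactant at its lowest located minimum, that is 6.5 kcal/mol higher, in electronic energy in the gas phase.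

B: What happens when a solvent model comes in?

A: At B3LYP-D3(BJ)/def2-SVP, in electronic energy, a conductor-like polarizable continuum model of acetonitrile in place of the gas phase moves the barrier, counted from the reactant at its lowest located minimum, by 0.6 kcal/mol: the two values count as about the same.

B: And the second model for that solvent?

A: At B3LYP-D3(BJ)/def2-SVP, in electronic energy, the SMD (solvation model based on density) continuum model of acetonitrile in place of the gas phase lowers the barrier, counted from the reactant at its lowest located minimum, by 1.1 kcal/mol.

B: What about the other solvent?

A: At B3LYP-D3(BJ)/def2-SVP, in electronic energy, a conductor-like polarizable continuum model of toluene in place of the gas phase moves the barrier, counted from the reactant at its lowest located minimum, by 0.3 kcal/mol: the two values count as about the same.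

B: And its second model?

A: At B3LYP-D3(BJ)/def2-SVP, in electronic energy, the SMD (solvation model based on density) continuum model of toluene in place of the gas phase moves the barrier, counted from the reactant at its lowest located minimum, by 0.5 kcal/mol: the two values count as about the same.

B: Where does the step lead?

A: The step has a -3.6 kcal/mol reaction energy at ωB97M-V/def2-TZVP//B3LYP-D3(BJ)/def2-SVP in the gas phase, in electronic energy, between the minima at the two ends of the path. The path shows a -4.7 kcal/mol reaction energy at B3LYP-D3(BJ)/def2-SVP in the gas phase, in electronic energy, between the minima at the two ends of the path.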